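How far is the barrier of this step corrected, and what margin do I keep for a further one: `C[C@@H:3]([C:6](O)=[O:4])[C:8](N)=O>>C/[CH:3]=[C:6](/O)[O:4][C:8](N)=O`?

Take the ring of atoms in which the bonds change: at the saddle point the reacting atoms C3, C6, O4 and C8 form a ring of four atoms. A carbon-oxygen bond forms, a carbon-carbon bond breaks, a carbon-carbon single bond becomes a double bond and a carbon-oxygen double bond becomes a single bond: this step and the other members of its class, steps that start from one molecule, taken from two public data sets and computed anew, share this pattern of bonds. Membership goes by the changing bonds and by which of them share an atom, not by what else the molecule bears; the largest member has 10 non-hydrogen atoms.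

The reactant is one open-chain molecule, `C[C@H:3]([C:8](N)=O)[C:6](=[O:4])O`. C3 is a stereocentre and bears a methyl group, a hydrogen and two carbonyl carbons. One of these, C6, belongs to a carboxylic acid group: it bears a hydroxyl group and the carbonyl oxygen O4. The other, C8, belongs to a primary amide group: it bears an amino group and its own carbonyl oxygen. In the step, C3-C8 breaks and C8-O4 forms, which moves C8 from C3 to O4. C3-C6 rises to a double bond and C6-O4 drops to a single bond. The product, `C/[CH:3]=[C:6](/O)[O:4][C:8](N)=O`, is new in its carbon-carbon double bond, with C3 bearing the methyl group and a hydrogen and C6 bearing the hydroxyl group and O4, and in the carbamate group that the link from O4 to C8 creates.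

B3LYP-D3(BJ)/def2-SVP, gas phase, for energies, geometries and harmonic frequencies alike; in this class one molecule passes through the saddle point, and both barriers count from the minimum at the reactant end of the path. At absolute zero the vibrations still hold energy, the zero-point energy; its change up to the saddle point corrects the electronic barrier. This step's barrier goes from 74.4 kcal/mol in electronic energy to 71.8 kcal/mol with zero-point energy: by -2.6 kcal/mol. Counted over 244 of the class's steps, the correction has a median of -2.4 kcal/mol; the middle four fifths reach from -3.3 kcal/mol to -1.3 kcal/mol; the step told here lies inside that range. A margin of 1.1 kcal/mol around the electronic barrier less 2.4 kcal/mol took in at least four in five of these steps: keep it for a further step. Tried on this step: 74.4 kcal/mol with 2.4 kcal/mol taken off comes to 72.0 kcal/mol; the calculation gives 71.8 kcal/mol: 0.2 kcal/mol off, inside the margin.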